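On the ring of `O=c1[cH:4][c:3](-c2ccccc2)[cH:9][cH:7]o1` the phenyl group sits on C3, the ring carbonyl is bonded to C4, and the ring oxygen is bonded to C7. C9 stands between C7 and C3 and bears only hydrogen. On `[CH:6]#[C:1]C(C)=O` the acetyl group sits on C1, and C6 is the end of the triple bond that bears hydrogen. The reaction as drawn is `O=c1o[cH:7][cH:9][c:3](-c2ccccc2)[cH:4]1.CC(=O)[C:1]#[CH:6]>>CC(=O)[C:1]1=[CH:6][C@@H:7]2OC(=O)[C@H:4]1[C:3](c1ccccc1)=[CH:9]2`.

As drawn, from left to right, this step is a Diels-Alder reaction of a 2-pyrone with an alkyne.

Two bonds form, C4-C1 and C7-C6. They close a ring through C1, C6, C7, C9, C3 and C4, and the carbonyl and the ring oxygen end up as a bridge between C4 and C7. In the drawing C3-C9 rises to a double bond, C4-C3 and C9-C7 drop to single bonds, and C1-C6 drops from a triple to a double bond.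

The forecaster reasoned that the pyrone would be a poor diene, since its conjugation would have to be broken. The forecaster expected the acetyl group to lower the barrier, but it reasoned that the cost to the ring would keep the barrier up. The forecaster mistook C4 for the less nucleophilic end, though in this diene it is the more nucleophilic one, and reasoned from that mistaken premise that C4-C1 should trail C7-C6. The forecaster expected a single stage all the same, and it expected a central transition state.

A word on the conventions: barriers are counted from the complex of the two partners; unless something else is named they are given in electronic energy, in the gas phase, at B3LYP-D3(BJ)/def2-SVP. Bond orders are Wiberg bond orders in the IAO basis.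

Where does the transition state lie? The transition state lies at 37% of the stretch of the path in which the bonds change. Now for C4-C1 and C7-C6: 37% into the stretch of the path in which the bonds change, the electronic energy at B3LYP-D3(BJ)/def2-SVP in the gas phase stands at 22.5 kcal/mol above the complex of the two partners; C4-C1 is 2.38 Å long (bond order 0.26), C7-C6 is 2.07 Å long (0.41).

For the climb, the calculation puts forward a 25.3 kcal/mol barrier in electronic energy above the complex of the two partners at ωB97M-V/def2-TZVP//B3LYP-D3(BJ)/def2-SVP in the gas phase. Beside it stands a 22.5 kcal/mol barrier in electronic energy above the complex of the two partners at B3LYP-D3(BJ)/def2-SVP in the gas phase. The blind forecast of 25.0 kcal/mol for the barrier in electronic energy above the complex of the two partners at B3LYP-D3(BJ)/def2-SVP in the gas phase was 2.5 kcal/mol too high.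

On where that point sits along the way, the blind forecast that the transition state would be central does not hold: the two forming bonds have made 34% of their change in bond order at the transition state, on average: by that measure (under 40% early, over 60% late) it is early; where it lies on the way, in per cent of the stretch, is another measure.

Which of the two forming bonds, C7-C6 or C4-C1, changes ahead of the other? C7-C6 reaches half of its change at 42% of the stretch of the path in which the bonds change, and C4-C1 reaches half of its change at 56% of that stretch. The blind forecast that C7-C6 would change before C4-C1 along the path has the numbers leaning for it: they put C7-C6 ahead, though not by enough on every measure for a firm call.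

The forecast that the path would run in one stage holds: the path has a single stage.

The path then runs on, and C4-C1 and C7-C6 are again the bonds to look at: 98% into the stretch of the path in which the bonds change, the electronic energy at B3LYP-D3(BJ)/def2-SVP in the gas phase stands at 19.5 kcal/mol below the complex of the two partners; C4-C1 is 1.61 Å long (bond order 0.90), C7-C6 is 1.55 Å long (0.97).

Still, at 98% of that stretch the path is not yet at its end: the energy there lies 14.2 kcal/mol above the minimum at the product end of the path. The step comes out with a reaction energy of -33.7 kcal/mol in electronic energy between the minima at the two ends of the path at B3LYP-D3(BJ)/def2-SVP in the gas phase.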